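The bonds to be made and broken in `CCC(=O)c1ccc(-[c:8]2[n:1][s:7][c:4](=O)[o:6]2)cc1>>CCC(=O)c1ccc([C:8]#[N+:1][S-:7])cc1.O=[C:4]=[O:6]` are these: C8-O6 breaks, S7-C4 breaks, and no bond forms between atoms that start apart. The reactant, `CCC(=O)c1ccc(-[c:8]2[n:1][s:7][c:4](=O)[o:6]2)cc1`, holds a five-membered ring that runs from C8 through N1, S7, C4 and O6 back to C8. C8 carries the aryl ring, and C4 carries an exocyclic carbonyl oxygen. The aryl ring has a propanoyl group at the para position, and no bond of that ketone changes. C8-O6 and S7-C4 are the two ring bonds that break, so the ring falls into two fragments. One fragment holds C4, O6 and the carbonyl oxygen: this is carbon dioxide, `O=[C:4]=[O:6]`. The other holds C8, N1 and S7 on the aryl ring: this is the nitrile sulfide `CCC(=O)c1ccc([C:8]#[N+:1][S-:7])cc1`, which keeps the propanoyl group. Each fragment then has to make good the bond it lost. C4 gives up S7 as a neighbour and keeps its two oxygens, and C4-O6 rises to a double bond. C8 gives up O6 as a neighbour, and C8-N1 rises to a triple bond from the double bond drawn in the ring. The nitrogen-sulfur bond stays in place, now linking N1 to S7 in a chain that runs from C8 to S7. As drawn, the neutral ring gives a fragment with formal charges, a positive one on N1 and a negative one on S7, while carbon dioxide carries none. What does it cost to reach the saddle point that lies between this ring and these two fragments?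

No structure was relaxed in a solvent: each number there rests on single points at the gas-phase geometries and is set against the gas phase; energies are electronic, at B3LYP-D3(BJ)/def2-SVP, the barrier counted from the minimum at the reactant end of the path; 0.5 kcal/mol or less counts as about the same. For this ring opening, the calculation finds a barrier of 34.3 kcal/mol in the gas phase. The conductor-like model lowers the barrier by 0.9 kcal/mol in acetonitrile and lowers it by 0.4 kcal/mol in toluene: the second counts as about the same as in the gas phase. SMD lowers the barrier by 1.5 kcal/mol in acetonitrile and lowers it by 0.8 kcal/mol in toluene. Between the conductor-like model and SMD the barrier differs most for acetonitrile: by 0.6 kcal/mol, SMD's being the lower. Charges are IAO charges. The labelled atoms are the five ring atoms C8, N1, S7, C4 and O6 as drawn: at them C8-O6 and S7-C4 break, C8-N1 rises to a triple bond and C4-O6 rises to a double bond. The labelled atoms bear 0.20 e less charge, whatever its sign, at the transition state than at the reactant end of the path. In every 100 steps computed alike whose labelled atoms bear over 0.10 e less charge, signs aside, at the transition state, acetonitrile in the conductor-like model lowers the barrier in 31, raises it in 34 and leaves it about the same in 35: this step belongs to the 31 with the lower barrier; in SMD acetonitrile lowers this step's barrier. On the same geometries the more reliable ωB97M-V/def2-TZVP gives this step a gas-phase barrier of 42.4 kcal/mol.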